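The reactant `CC[n:4]1[n:6][c:3](-c2ccoc2)[o:7][c:2]1=O` holds a five-membered ring. N4 carries an ethyl group and is bonded to N6 and to C2. C2 carries a carbonyl oxygen outside the ring and stands between N4 and O7. C3 stands between N6 and O7 and bears a furan ring, joined through a carbon that has no bond to the furan oxygen. The step is drawn as `CC[n:4]1[n:6][c:3](-c2ccoc2)[o:7][c:2]1=O>>CC[N-:4][N+:6]#[C:3]c1ccoc1.O=[C:2]=[O:7]`.

The step drawn here, read from left to right, is a loss of carbon dioxide from a 1,3,4-oxadiazol-2(3H)-one to a nitrile imine.

Two bonds break, C3-O7 and N4-C2. C2 departs with O7 and the carbonyl oxygen as `O=C=O`. The ethyl and furan groups remain on the other fragment, `CC[N-:4][N+:6]#[C:3]c1ccoc1`, where N4 bears a formal negative charge, N6 bears a formal positive charge, and C3 and N6 are drawn with a triple bond between them. The drawing names the bonds and says nothing on the energy of breaking them.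

The saddle point and the minima on both sides were optimised at B3LYP-D3(BJ)/def2-SVP, and every other level here is a single point on those structures. How high does the barrier stand at the geometry's own level? What does a change of level do to that figure for this one saddle point? Energies are given in electronic energy at B3LYP-D3(BJ)/def2-SVP in the gas phase and a barrier is counted from the reactant at its lowest located minimum, unless something else is named.

Going by the names, the first level to take up is B3LYP/6-31G(d). In electronic energy in the gas phase, the change from B3LYP-D3(BJ)/def2-SVP to B3LYP/6-31G(d)//B3LYP-D3(BJ)/def2-SVP moves the barrier, counted from the reactant at its lowest located minimum, by 0.0 kcal/mol: the two values count as about the same. Then comes ωB97X-D/def2-SVP, whose name carries the basis set of the geometry's own level. In electronic energy in the gas phase, the change from B3LYP-D3(BJ)/def2-SVP to ωB97X-D/def2-SVP//B3LYP-D3(BJ)/def2-SVP raises the barrier, counted from the reactant at its lowest located minimum, by 7.0 kcal/mol.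

The barriers themselves remain to be stated. For this saddle point, one set of structures, the saddle point and the minima on both sides as optimised at B3LYP-D3(BJ)/def2-SVP, gives a barrier in electronic energy above the reactant at its lowest located minimum in the gas phase of 54.1 kcal/mol at B3LYP-D3(BJ)/def2-SVP, 54.1 kcal/mol at B3LYP/6-31G(d) and 61.1 kcal/mol at ωB97X-D/def2-SVP.

Now the two ends of the step. For the separated products and the reactant, the calculation has a reaction energy of 48.8 kcal/mol between the separate, relaxed molecules of the two sides, in electronic energy at B3LYP-D3(BJ)/def2-SVP in the gas phase. Next stands a reaction energy of 44.8 kcal/mol between the separate, relaxed molecules of the two sides, in electronic energy at B3LYP/6-31G(d)//B3LYP-D3(BJ)/def2-SVP in the gas phase. Last comes a reaction energy of 55.7 kcal/mol between the separate, relaxed molecules of the two sides, in electronic energy at ωB97X-D/def2-SVP//B3LYP-D3(BJ)/def2-SVP in the gas phase. Outside that comparison, ωB97M-V/def2-TZVP, which benchmarks usually find more accurate, gives this step a barrier of 59.5 kcal/mol and a reaction energy of +52.4 kcal/mol on the same geometries.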